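`C[N:3]1[C:4](=O)[C@H:9](C)[C@H:1]1C`

What happens when this four-membered lactam comes apart, and how far apart do the two barriers of that step lie?

Start with the ring of atoms in which the bonds change, the four-membered ring of C1, N3, C4 and C9 in this reaction: `C[N:3]1[C:4](=O)[C@H:9](C)[C@H:1]1C>>C/[N:3]=[CH:1]\C.C[CH:9]=[C:4]=O`. What changes in this step is this: a carbon-carbon bond breaks, a carbon-nitrogen bond breaks, a carbon-carbon single bond becomes a double bond and a carbon-nitrogen single bond becomes a double bond; the class of this step holds steps that start from one molecule, taken from two public data sets and computed anew, that share one pattern of such changes with it. Of a structure only the changing bonds, and which of them have an atom in common, decide on membership; 9 non-hydrogen atoms is the largest member's size.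

The reactant, `C[C@@H:1]1[C@@H:9](C)[C:4](=O)[N:3]1C`, is a lactam: N3 is the ring nitrogen and C4 is the carbonyl carbon bonded to it, with the oxygen outside the ring. N3 carries a methyl group. C9, the ring neighbour of C4, carries a methyl group and a hydrogen. C1, which links C9 to N3, also carries a methyl group and a hydrogen. Both C1 and C9 are stereocentres as drawn.

The ring opens across two opposite edges: C1-C9 breaks and N3-C4 breaks. The products are two molecules, each built on one of the other two edges. C1-N3 rises to a double bond in the imine `C/[CH:1]=[N:3]\C`, where N3 now has two neighbours, C1 and its methyl group. C9-C4 rises to a double bond in the ketene `C[CH:9]=[C:4]=O`, where C4 now stands between C9 and its oxygen, with a double bond to each.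

The two barriers are taken from the minimum at the reactant end of the path; one level serves throughout, B3LYP-D3(BJ)/def2-SVP, for geometries and harmonic frequencies too; free energies are for an ideal gas at 1 atm, 298.15 K; in this class one molecule passes through the saddle point. The Gibbs free energy of activation is the electronic barrier plus the changes in zero-point energy and thermal enthalpy, plus the entropy term, which is minus the temperature times the change in entropy. In electronic energy the barrier is 68.3 kcal/mol, in free energy 64.9 kcal/mol: this step's correction comes to -3.4 kcal/mol. A lone molecule gives up neither its translation nor much of its rotation on the way up, so the entropy term stays small: -0.4 kcal/mol. Over 77 counted steps of the class: a median correction of -3.5 kcal/mol, -4.7 kcal/mol to -2.2 kcal/mol for four in five; this step's correction lies inside that range. To estimate a further step of this class, take 3.5 kcal/mol off its electronic barrier and expect to be within 1.3 kcal/mol, as for at least four in five counted steps. On this step the rule predicts 64.8 kcal/mol, the calculation finds 64.9 kcal/mol, 0.1 kcal/mol away, inside the margin.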